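The step as drawn is `CC(C)[C@@H:5]([CH:9]=[CH2:3])[O:4][C:7](C(Cl)(Cl)Cl)=[NH:6]>>CC(C)/[CH:5]=[CH:9]\[CH2:3][NH:6][C:7](C(Cl)(Cl)Cl)=[O:4]`. On the left, C5 carries an isopropyl group, O4 and the vinyl unit of C9 and C3, with C3 as its methylene end. O4 leads to C7, which bears a trichloromethyl group and the doubly bonded N6. Which bonds have to change? N6-C3 forms and O4-C5 breaks. C7-O4 rises to a double bond and N6-C7 drops to a single bond. C5-C9 rises to a double bond and C9-C3 drops to a single bond. As drawn, from left to right, this step is a [3,3]-sigmatropic rearrangement of an allylic imidate to an amide (the Overman type). At the saddle point the reacting atoms form a ring of six atoms, and its shape is a chair.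

What might the structures alone suggest about the energies? The forecaster reasoned that the isopropyl group on C5 would have to sit pseudoaxial in the chair. That position should cost energy and add to the barrier. From the structures one would expect amide formation to release energy. The forecaster reasoned that the cis alkene should offset part of that release.

Unless something else is named, an energy here is an electronic energy at ωB97M-V/def2-TZVP on geometries from B3LYP-D3(BJ)/def2-SVP in the gas phase and a barrier is counted from the reactant at its lowest located minimum. How high, then, is the saddle point? The calculation places it at a 38.4 kcal/mol barrier above the reactant at its lowest located minimum, in electronic energy at ωB97M-V/def2-TZVP//B3LYP-D3(BJ)/def2-SVP in the gas phase. The blind forecast of 29.0 kcal/mol for the barrier in electronic energy above the reactant at its lowest located minimum at ωB97M-V/def2-TZVP//B3LYP-D3(BJ)/def2-SVP in the gas phase turned out 9.4 kcal/mol too low.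

Is that the only number entitled to the name? The vibrations at zero point come first, and they bring a 37.2 kcal/mol barrier above the reactant at its lowest located minimum, in electronic energy with zero-point energy at ωB97M-V/def2-TZVP//B3LYP-D3(BJ)/def2-SVP in the gas phase. The enthalpy of activation is the difference in enthalpy between the saddle point and the reactant. For this quantity the calculation has a 36.8 kcal/mol barrier above the reactant at its lowest located minimum, in enthalpy at ωB97M-V/def2-TZVP//B3LYP-D3(BJ)/def2-SVP in the gas phase. Free energy comes next, and the calculation arrives at a 37.8 kcal/mol barrier above the reactant at its lowest located minimum, in free energy (low modes after Grimme, 1 M) at ωB97M-V/def2-TZVP//B3LYP-D3(BJ)/def2-SVP in the gas phase.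

Does the choice of method move the number? On the geometries optimised at B3LYP-D3(BJ)/def2-SVP, the saddle point's and those of the minima on both sides, the barrier in electronic energy above the reactant at its lowest located minimum in the gas phase comes to 32.6 kcal/mol at B3LYP-D3(BJ)/def2-SVP, 39.2 kcal/mol at M06-2X/6-311+G(d,p), 37.0 kcal/mol at ωB97X-D/6-311+G(d,p), 38.1 kcal/mol at ωB97X-D/def2-TZVP and 38.4 kcal/mol at ωB97M-V/def2-TZVP.

What does a surrounding medium do to the barrier? At B3LYP-D3(BJ)/def2-SVP, in electronic energy, the SMD (solvation model based on density) continuum model of acetonitrile in place of the gas phase lowers the barrier, counted from the reactant at its lowest located minimum, by 2.9 kcal/mol.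

Where does the step lead? The path has a -13.1 kcal/mol reaction energy between the minima at the two ends of the path, in electronic energy at ωB97M-V/def2-TZVP//B3LYP-D3(BJ)/def2-SVP in the gas phase. The blind forecast of -17.0 kcal/mol for the reaction energy in electronic energy between the reactant and the product, each at its lowest located minimum at ωB97M-V/def2-TZVP//B3LYP-D3(BJ)/def2-SVP in the gas phase turned out 4.3 kcal/mol too low.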